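`N#Cc1ccc(/[CH:2]=[CH:4]/[O:3][CH2:1][CH:5]=[CH2:8])cc1`

On C2 of `N#Cc1ccc(/[CH:2]=[CH:4]/[O:3][CH2:1][CH:5]=[CH2:8])cc1` sits the para-cyanophenyl ring, bonded straight to that reacting carbon, with the cyano group on the ring carbon opposite the attachment point, outside the reacting atoms. C2 also carries one hydrogen. Its alkene partner C4 carries one hydrogen and the ether oxygen O3, and the double bond between them is drawn (E). O3 links on to C1, a methylene carbon. C1 is joined to C5, which has one hydrogen, and C5 is double-bonded to C8, a bare terminal methylene. Hydrogens aside, the aryl ring is the one substituent on the chain C2, C4, O3, C1, C5, C8, and the two ends of that chain, C2 and C8, are both carbons.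

Now the reaction itself, which is a single step. In the same step C2-C8 forms, O3-C1 breaks, C4-O3 rises to a double bond, C1-C5 rises to a double bond, C2-C4 drops to a single bond and C5-C8 drops to a single bond. The six reacting atoms make a ring at the transition state, in a chair shape.

The product is the aldehyde `N#Cc1ccc([C@H:2]([CH2:8][CH:5]=[CH2:1])[CH:4]=[O:3])cc1`. C4 is the aldehyde carbon, with O3 as its carbonyl oxygen. C2 now carries four different groups, namely the para-cyanophenyl ring, its hydrogen, the aldehyde carbon C4 and the methylene C8, and it is drawn as a stereocentre. C8 sits between C2 and C5, and C5 and C1 make up a terminal alkene, with C1 as the methylene end. The cyano group stays where it was on the aryl ring, and that ring stays on C2. The ether link is gone.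

As drawn, this reaction is a Claisen-type [3,3]-sigmatropic rearrangement of an allyl vinyl or allyl aryl ether, sulfide or amine; a card of that class is counted over 53 such reactions that we have computed ourselves, each with a path that joins its two ends; all of them are computed here along the path that passes through a chair-shaped saddle point, start from a 1-substituted allyl vinyl ether, and vary in the (E) group on the end carbon of the vinyl part. Energies are electronic energies at ωB97M-V/def2-TZVP//B3LYP-D3(BJ)/def2-SVP in the gas phase; a barrier counts from the minimum at the reactant end of the path. On the card the middle eight tenths of the barriers run from 28.3 kcal/mol to 32.2 kcal/mol, around a median of 30.5 kcal/mol. How far such an estimate carries, the members show: left out in turn and given the median of the others, they are missed by 1.0 kcal/mol on the mean; for 79% of them the estimate lies within two kcal/mol. For this reaction the estimate, the median of the other members, is 30.5 kcal/mol. The barrier from the calculation itself is 31.0 kcal/mol. Against the card's middle eight tenths this barrier lies inside the span. The estimate came out 0.5 kcal/mol too low, a miss about as large as the card's mean error of 1.0 kcal/mol. At the saddle point, for C2-C8 the card's middle eight tenths run from 2.35 Å to 2.40 Å, the card's estimate is 2.36 Å, the calculated length 2.39 Å; for O3-C1 the card's middle eight tenths run from 1.92 Å to 1.98 Å, the card's estimate is 1.95 Å, the calculated length 1.97 Å. Judged by how far the bond changes have come, the transition state is central.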